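`[H]/N=[CH:9]\[NH:2][N:1]=[C:3](N)N`

Notes to self on this one, groups first. C3 carries two amino groups and a double bond to N1, so three nitrogens surround it. N1 has no hydrogen, and its only other neighbour is N2. N2 carries one hydrogen and C9. C9 carries one hydrogen and a double bond to a terminal imine nitrogen, which has a hydrogen of its own. So the chain runs from the imine nitrogen through C9, N2 and N1 to C3, with the two amino groups at its end. The reaction as drawn: `[H]/N=[CH:9]\[NH:2][N:1]=[C:3](N)N>>[H]/N=[CH:9]\[N:1]1[C:3](N)(N)[NH:2]1`. Its class: steps of two public data sets, computed anew, in which bonds between the same elements form, break and change their order in the same pattern. Both sides are neutral, with no formal charges drawn. Four bonds change. N2-C3 forms, which ties N2 to the carbon with the amino groups. C9-N1 forms and N2-C9 breaks, which puts C9 on N1 in place of N2. C3-N1 drops to a single bond. At the saddle point the reacting atoms form a ring of four atoms. The bond between N1 and N2 stands on both sides as a single bond, and the imine double bond on C9, both amino groups and the hydrogen on N2 are also the same on both sides. No hydrogen changes its atom. New in the product is a three-membered ring of N1, N2 and C3, where C3 bears its two amino groups, N1 bears the C9 imine unit and N2 bears its hydrogen. The geometries come from B3LYP-D3(BJ)/def2-SVP; the barriers, electronic energies in the gas phase, count from the minimum at the reactant end of the path. The barrier of this step: 77.7 kcal/mol at M06-2X/def2-TZVP; 79.0 kcal/mol at ωB97M-V/def2-TZVP; the move, +1.3 kcal/mol. Of its class 101 steps are computed alike: for them that move has a median of -0.8 kcal/mol, and eight of ten lie between -1.9 kcal/mol and +0.4 kcal/mol: this step lies over the upper end of that span. Add the class's median to a barrier at M06-2X/def2-TZVP: in eight of ten or more of these steps the sum lay within 1.2 kcal/mol of the barrier at ωB97M-V/def2-TZVP; on a next step of the class allow for as much. For this step the sum is 76.9 kcal/mol and the barrier at ωB97M-V/def2-TZVP 79.0 kcal/mol: 2.1 kcal/mol apart, outside the allowance; taken as it is, the barrier at M06-2X/def2-TZVP misses that at ωB97M-V/def2-TZVP by 1.3 kcal/mol; this step is one of the 101 steps counted.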